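`C[C@@H:9]1[CH:6]=[C:3](C(F)(F)F)[CH2:8][O:4][C:1]1=O`

I start with the groups on the ring. A methyl group sits on C9. The trifluoromethyl group sits on C3. C1 carries the carbonyl oxygen and is bonded to O4. C8 is a methylene group between C3 and O4. C6 bears one hydrogen and shares the ring's one double bond with C3. Six atoms close the ring: C9, C6, C3, C8, O4 and C1. Now I write the step down: `C[C@@H:9]1[CH:6]=[C:3](C(F)(F)F)[CH2:8][O:4][C:1]1=O>>C/[CH:9]=[CH:6]/[C:3](C(F)(F)F)=[CH2:8].O=[C:1]=[O:4]`. The step drawn here, read from left to right, is a retro-hetero-Diels-Alder loss of carbon dioxide from a 3,6-dihydro-2-pyranone to a diene.

What must change? Two bonds break, C9-C1 and C8-O4. C9-C6 rises to a double bond. C3-C8 rises to a double bond. O4-C1 rises to a double bond. C6-C3 drops to a single bond. So the ring is gone and two molecules leave: a diene that keeps the methyl and trifluoromethyl groups, and carbon dioxide.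

Before any number, I write out what a forecaster expected from these structures.

The forecaster pictured the electrons moving around a closed loop, and it expected a single transition state with no intermediate. The forecaster expected C8-O4 to break first, with C9-C1 following in the same motion. It reasoned that C8 would carry partial positive charge with help from the alkene carbon C3 by conjugation. It thought that O4 would ease the cleavage by becoming a carbonyl oxygen. It thought that C9 would take on partial negative character with only modest support from the methyl group and the developing alkene, though it was probably mistaken about the methyl group, a weak donor that does not usually stabilise negative charge on carbon. It judged that the trifluoromethyl group would slightly disfavour positive character at C8, but it concluded that the asymmetry would stay. The forecaster reasoned that the step would be close to thermoneutral or mildly endothermic. It concluded that the transition state would be late. The forecaster reasoned that two strong single bonds would have to be largely broken before the new double bonds could compensate, and it expected the barrier to pay for that.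

Now I walk the path from the reactant end. I fix my terms first. Barriers are counted from the minimum at the reactant end of the path; unless something else is named they are given in electronic energy, in the gas phase, at B3LYP-D3(BJ)/def2-SVP. By bond order is meant the Wiberg bond order in the IAO basis, by charge the IAO charge.

I stop near the start of the stretch and read the two breaking bonds. At 2% of the stretch of the path in which the bonds change the electronic energy at B3LYP-D3(BJ)/def2-SVP in the gas phase is 11.8 kcal/mol above the minimum at the reactant end of the path, with C9-C1 at 1.56 Å (bond order 0.91), C8-O4 at 1.58 Å (0.86).

Next I want the top of the climb. Where does it lie? The transition state comes at 49% of the stretch of the path in which the bonds change. The blind forecast that the transition state would be late does not hold: judged by how far the bond changes have come, the transition state is central.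

How high is that top? The climb comes out as a barrier in electronic energy above the minimum at the reactant end of the path at B3LYP-D3(BJ)/def2-SVP in the gas phase that comes to 40.2 kcal/mol. Beside it stands a barrier in electronic energy above the minimum at the reactant end of the path at ωB97M-V/def2-TZVP//B3LYP-D3(BJ)/def2-SVP in the gas phase that comes to 45.4 kcal/mol. The blind forecast of 38.0 kcal/mol for the barrier in electronic energy above the minimum at the reactant end of the path at B3LYP-D3(BJ)/def2-SVP in the gas phase was 2.2 kcal/mol too low.

Do the two breaking bonds go one after the other? I compare where each one passes the middle of its change. C8-O4 reaches half of its change at 41% of the stretch of the path in which the bonds change. C9-C1 reaches half of its change at 52% of that stretch. On the sequence, the blind forecast that C8-O4 would change before C9-C1 along the path has the numbers leaning in its favour: they put C8-O4 ahead, though not by enough on every measure for a firm call.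

And the shape of the path? The forecast that the path would run in one stage holds: the path runs in one stage.

I take one more look at the same two bonds, now on the far side of the top. At 76% of the stretch of the path in which the bonds change the electronic energy at B3LYP-D3(BJ)/def2-SVP in the gas phase is 29.6 kcal/mol above the minimum at the reactant end of the path, with C9-C1 at 2.16 Å (bond order 0.19), C8-O4 at 2.24 Å (0.09). The point at 76% of that stretch is not the path's end: its energy stands 31.8 kcal/mol above the minimum at the product end of the path. The calculation gives a reaction energy of -2.2 kcal/mol in electronic energy between the minima at the two ends of the path at B3LYP-D3(BJ)/def2-SVP in the gas phase.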